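Question: how high is the barrier of the hydrogen transfer `[O:5]=[CH2:2].C[CH2:8][NH:1]N>>[OH:5][CH3:2].C/[CH:8]=[N:1]\N` at each of the levels applied to it, and how does each value stand against that of the level at which the geometries were found?

Answer. Two bonds form, C2-H8 and O5-H1. Two bonds break, H8-C8 and H1-N1. Beside these, C8-N1 rises to a double bond, and C2-O5 drops to a single bond. Read from the structures, the hydrazine `C[CH2:8][NH:1]N` hands over two hydrogen atoms to `[CH2:2]=[O:5]`. H8 leaves the carbon atom C8 and arrives at the carbonyl carbon C2. H1 leaves the nitrogen atom N1 and arrives at the oxygen atom O5. The products are `[CH3:2][OH:5]` and `C/[CH:8]=[N:1]\N`. At the saddle point the reacting atoms C2, H8, C8, N1, H1 and O5 form a ring of six atoms.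

The saddle point and the minima on both sides were optimised at B3LYP-D3(BJ)/def2-SVP; every other level enters as a single point on those geometries. Two things are open. What barrier does each level give for this step? What reaction energy does each level give?

A convention comes before the energies: barriers are counted from the separated molecules; unless something else is named they are given in electronic energy, in the gas phase, at B3LYP-D3(BJ)/def2-SVP. The geometry's own level yields a barrier of 18.8 kcal/mol in electronic energy above the separated molecules at B3LYP-D3(BJ)/def2-SVP in the gas phase. Next in the list of levels stands a barrier of 22.9 kcal/mol in electronic energy above the separated molecules at B3LYP/def2-SVP//B3LYP-D3(BJ)/def2-SVP in the gas phase. The third value is a barrier of 27.6 kcal/mol in electronic energy above the separated molecules at M06-2X/def2-TZVP//B3LYP-D3(BJ)/def2-SVP in the gas phase. The fourth is a barrier of 28.7 kcal/mol in electronic energy above the separated molecules at ωB97M-V/def2-TZVP//B3LYP-D3(BJ)/def2-SVP in the gas phase.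

Now the two sides of the equation. For the geometry's own level the calculation finds a reaction energy of -6.4 kcal/mol in electronic energy between the separate, relaxed molecules of the two sides at B3LYP-D3(BJ)/def2-SVP in the gas phase. The second level has a reaction energy of -6.7 kcal/mol in electronic energy between the separate, relaxed molecules of the two sides at B3LYP/def2-SVP//B3LYP-D3(BJ)/def2-SVP in the gas phase. The third has a reaction energy of -7.9 kcal/mol in electronic energy between the separate, relaxed molecules of the two sides at M06-2X/def2-TZVP//B3LYP-D3(BJ)/def2-SVP in the gas phase. The fourth has a reaction energy of -6.1 kcal/mol in electronic energy between the separate, relaxed molecules of the two sides at ωB97M-V/def2-TZVP//B3LYP-D3(BJ)/def2-SVP in the gas phase.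

What remains is each barrier set against that of the geometry's own level, in the same order of levels. In electronic energy in the gas phase, the change from B3LYP-D3(BJ)/def2-SVP to B3LYP/def2-SVP//B3LYP-D3(BJ)/def2-SVP raises the barrier, counted from the separated molecules, by 4.1 kcal/mol. In electronic energy in the gas phase, the change from B3LYP-D3(BJ)/def2-SVP to M06-2X/def2-TZVP//B3LYP-D3(BJ)/def2-SVP raises the barrier, counted from the separated molecules, by 8.9 kcal/mol. In electronic energy in the gas phase, the change from B3LYP-D3(BJ)/def2-SVP to ωB97M-V/def2-TZVP//B3LYP-D3(BJ)/def2-SVP raises the barrier, counted from the separated molecules, by 9.9 kcal/mol.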